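The ylide `[CH2-:9]/[N+:3](C)=[CH:6]\C#N` carries a cyano group on C6 and a bare methylene end at C9, with a methyl group on N3 between them. Its partner is a terminal alkyne, `[CH:8]#[C:7]SC` in the methylthio member and `[CH:8]#[C:7]C` in the methyl member, with the unsubstituted C8 at one end of the triple bond and C7 at the other. The one change is the group on C7, attached directly to an atom that gains a bond. Two bonds form, C6-C8 and C9-C7. The product `CSC1=C[C@H](C#N)N(C)C1` is drawn as a five-membered ring holding one nitrogen atom.

The forecaster reasoned that sulfur would donate a lone pair into the triple bond and push electron density onto C8. It reasoned that C7 would be left electron-poor and would pair well with the electron-rich methylene end C9. It reasoned that the cyano-bearing C6 would in turn bond to the electron-rich C8. The forecaster thought that the methyl group would lack this matched polarization. The forecaster expected the lower barrier for the methylthio member and guessed a definite size for the gap.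

Unless something else is named, an energy here is an electronic energy at ωB97M-V/def2-TZVP on geometries from B3LYP-D3(BJ)/def2-SVP in the gas phase, and a barrier is counted from the separated molecules. The blind forecast that the methylthio member would have the lower barrier holds: the barrier in electronic energy above the separated molecules at ωB97M-V/def2-TZVP//B3LYP-D3(BJ)/def2-SVP in the gas phase for the methylthio member, 0.6 kcal/mol, is lower than that for the methyl member, 5.7 kcal/mol. On the size of the gap, the blind forecast of 2.5 kcal/mol for the gap by which the methylthio member would lie below the other, both barriers taken in electronic energy above the separated molecules at ωB97M-V/def2-TZVP//B3LYP-D3(BJ)/def2-SVP in the gas phase, came out 2.6 kcal/mol too small. With the methylthio group on C7 in place of the methyl group, the barrier in electronic energy above the separated molecules at ωB97M-V/def2-TZVP//B3LYP-D3(BJ)/def2-SVP in the gas phase of the methylthio member lies 5.1 kcal/mol below that of the methyl member.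

The transition states come next, one forming bond at a time. Bond orders are Wiberg bond orders in the IAO basis, at B3LYP-D3(BJ)/def2-SVP. The group sits on C7. The bond to ask about is C9-C7, the one that reaches that atom. In the optimised structures, C9-C7 at the transition state of the methyl member, 2.33 Å, is shorter than that bond at the transition state of the methylthio member, 2.43 Å. Within the methyl member, C9-C7 at the transition state of the methyl member, 2.33 Å, is shorter than C6-C8, 2.49 Å. Within the methylthio member, C6-C8 at the transition state of the methylthio member, 2.46 Å, and C9-C7, 2.43 Å, are about the same. The other new bond, C6-C8, enters the comparison of the two members here: the two members are about the same in the C6-C8 distance and the mean share of their change in bond order that the two forming bonds have made, all at the transition state. For the methyl member, the bond orders speak to progress: C9-C7 and C6-C8 are about equally far along at the transition state of the methyl member. How evenly the two bonds change is a matter of synchronicity, and the synchronicity at the transition state of the methyl member, 0.91, is smaller than that at the transition state of the methylthio member, 1.00. Along the path as a whole, the transition state is early in both members. Both members end in their ring products, and the reaction energy in electronic energy between the separate, relaxed molecules of the two sides at ωB97M-V/def2-TZVP//B3LYP-D3(BJ)/def2-SVP in the gas phase for the methyl member, -75.9 kcal/mol, is higher than that for the methylthio member, -78.6 kcal/mol.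

How does the barrier go with the C9-C7 distance at the transition state?

In this pair the lower barrier in electronic energy above the separated molecules at ωB97M-V/def2-TZVP//B3LYP-D3(BJ)/def2-SVP in the gas phase goes with the longer C9-C7 distance at the transition state.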